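Question: how high is the barrier of the step `FC(F)[C:7]1=[CH:9][C@@H:4]2[CH:8]=[CH:2][C@H:1]1[CH2:5][CH2:6]2>>FC(F)[c:7]1[cH:9][cH:4][cH:8][cH:2][cH:1]1.[CH2:5]=[CH2:6]`, and what does its transition state look like?

The forecaster pictured a saturated two-carbon bridge tying C1 to C4 across a six-membered ring that would end up with three double bonds. As drawn, from left to right, this step is a retro-Diels-Alder loss of an alkene from a bicyclooctadiene to an arene. As drawn, C1, C7, C9, C4, C8 and C2 make up a six-membered ring, with C9-C7 and C2-C8 as its double bonds. C5 and C6 bridge C1 and C4, and the difluoromethyl group stands on C7. C4-C6 and C1-C5 break, C5-C6 rises to a double bond, and the ring ends as the arene `FC(F)c1ccccc1` beside `C=C`.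

The forecaster reasoned that two sigma bonds would have to be substantially broken before the new ring paid anything back. The forecaster argued that this payoff should still trim the barrier a little. The forecaster expected a central transition state, with both bridge bonds stretched past a single bond yet short of separation. The forecaster thought the difluoromethyl group might hold C1-C5 back slightly. C1-C5 should then be marginally shorter than C4-C6.

Take the bridge bonds one at a time. The optimised structures have C4-C6 measuring 1.58 Å at the reactant end of the path and C4-C6 measuring 2.13 Å at the transition state. The forecast of 2.27 Å for C4-C6 came out 0.14 Å too long, which counts as a hit. The second bridge bond has C1-C5 measuring 1.57 Å at the reactant end of the path and C1-C5 measuring 2.09 Å at the transition state. The forecast of 2.23 Å for C1-C5 came out 0.14 Å too long, which counts as a hit. C4-C6 at the transition state, 2.13 Å, is longer than C1-C5, 2.09 Å.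

The saddle point carries a single imaginary frequency of 548i cm-1. C4-C6 makes up 48% of the stretching of the two breaking bonds in the imaginary mode, and C1-C5 makes up 52% of the stretching of the two breaking bonds in the imaginary mode.

Next comes the electronic picture of that structure. The charges are IAO charges and the bond orders are of Wiberg's kind, in the IAO basis, at B3LYP-D3(BJ)/def2-SVP. The bond order of C4-C6 at the transition state, 0.46, and that of C1-C5, 0.48, are about the same. Around the ring the calculation has C4-C9 with a bond order of 1.21 at the transition state, C4-C8 with a bond order of 1.21 and C7-C1 with a bond order of 1.17. The remaining ring bonds show C1-C2 with a bond order of 1.21, C9-C7 with a bond order of 1.62 and C2-C8 with a bond order of 1.67. The departing fragment has C5-C6 with a bond order of 1.43. C4-C6 has covered 52% of the way to its product bond order, and C1-C5 has covered 50% of the way to its product bond order. On average the two breaking bonds stand at 51% of their change in bond order. The blind forecast that the transition state would be central holds: this is a central transition state. At the transition state, C4-C6 and C1-C5 are about equally far along. Along the path C4-C6 and C1-C5 change together, and the path runs in one stage.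

The bridge carbons in the reactant have C5 with a charge of -0.23 e at the reactant end of the path and C6 with a charge of -0.23 e. At the saddle point the same atoms have C5 with a charge of -0.27 e at the transition state and C6 with a charge of -0.27 e.

That leaves the energy of the step. Barriers are counted from the minimum at the reactant end of the path; unless something else is named they are given in electronic energy, in the gas phase, at ωB97M-V/def2-TZVP//B3LYP-D3(BJ)/def2-SVP. The balance of the step is a reaction energy in electronic energy between the minima at the two ends of the path at ωB97M-V/def2-TZVP//B3LYP-D3(BJ)/def2-SVP in the gas phase that comes to 0.8 kcal/mol. For the medium, going from the gas phase to the SMD (solvation model based on density) continuum model of toluene at B3LYP-D3(BJ)/def2-SVP, in electronic energy, moves the barrier, counted from the reactant at its lowest located minimum, by 0.5 kcal/mol, which counts as about the same. Likewise, going from the gas phase to the SMD (solvation model based on density) continuum model of acetonitrile at B3LYP-D3(BJ)/def2-SVP, in electronic energy, moves the barrier, counted from the reactant at its lowest located minimum, by 0.2 kcal/mol, which counts as about the same. Keeping the structures of the saddle point and of the minima on both sides as B3LYP-D3(BJ)/def2-SVP gave them, the barrier in electronic energy above the minimum at the reactant end of the path in the gas phase is 29.3 kcal/mol at B3LYP-D3(BJ)/def2-SVP, 30.3 kcal/mol at B3LYP/6-31G(d), 34.9 kcal/mol at M06-2X/6-31G(d), 32.9 kcal/mol at M06-2X/def2-TZVP and 35.9 kcal/mol at ωB97M-V/def2-TZVP. The blind forecast of 38.0 kcal/mol for the barrier in electronic energy above the minimum at the reactant end of the path at ωB97M-V/def2-TZVP//B3LYP-D3(BJ)/def2-SVP in the gas phase came out 2.1 kcal/mol too high.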